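The bonds to be made and broken are read from the labels of the reaction `O=C(C(F)(F)F)[C:6]#[N+:3][S-:4].FC(F)(F)Oc1ccc([C:5]#[N:2])cc1>>O=C(C(F)(F)F)[c:6]1[n:3][s:4][c:5](-c2ccc(OC(F)(F)F)cc2)[n:2]1`. The step drawn here, read from left to right, is a 1,3-dipolar cycloaddition of a nitrile sulfide to a nitrile. Two bonds form, C6-N2 and S4-C5, and each of them joins one molecule to the other. None of the drawn bonds breaks outright. C6-N3 and N2-C5 are triple bonds on the left of the arrow; on the right, both are bonds of a ring, with their triple character gone. The nitrile sulfide is a chain of three reacting atoms, C6, N3 and S4. C6 is joined to N3 by the triple bond, and N3 is joined to S4 by a single bond. The drawing places a formal positive charge on N3 and a formal negative charge on S4. S4 is the terminal atom of the chain and bears nothing else. At the other end, C6 bears a trifluoroacetyl group, a carbonyl carbon that carries a trifluoromethyl group. The second molecule is a benzonitrile. Its cyano group consists of C5 and N2: N2 is terminal, and C5 is attached to a benzene ring. That ring carries a trifluoromethoxy group para to the cyano group. The two ends of the chain meet the two ends of the cyano group, C6 at N2 and S4 at C5. The product, drawn with no formal charges, holds a new five-membered thiadiazole ring of C6, N3, S4, C5 and N2, with the trifluoroacetyl group on C6 and the substituted benzene ring on C5. Both barriers count from the separated molecules, at B3LYP-D3(BJ)/def2-SVP in the gas phase, with geometries and harmonic frequencies of that level; in this class two molecules meet at the saddle point. Vibrations keep half a quantum each even at absolute zero: the zero-point energy; its change on the way to the saddle point goes into the barrier. 3.7 kcal/mol in electronic energy, 4.2 kcal/mol with zero-point energy: a correction of +0.5 kcal/mol. Four in five of 30 counted reactions of the class show a correction from +0.6 kcal/mol to +1.3 kcal/mol, median +0.9 kcal/mol. Adding 0.9 kcal/mol to the electronic barrier of each of these reactions gave the one with zero-point energy to within 0.4 kcal/mol in at least four cases in five: the margin to keep. This reaction's own sum, 4.6 kcal/mol, misses the computed 4.2 kcal/mol by 0.4 kcal/mol: inside the margin.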